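Let us begin at the reactant end of the path, with this molecule: `CC(C)(C)C[C@@:6]1([N:7](C)C)[N:5]=[N:1]1`. What do you see in it? You see a three-membered ring, and that ring holds a nitrogen-nitrogen double bond. The ring atoms are C6, N5 and N1. What else sits on C6? It carries N7, the nitrogen of the dimethylamino group, and a methylene carbon that leads on to a tert-butyl group. So C6 has four bonds, two of them inside the ring. N5 and N1 are bonded to each other and to C6, and to nothing else.

Now the step as drawn: `CC(C)(C)C[C@@:6]1([N:7](C)C)[N:5]=[N:1]1>>CC(C)(C)C[C:6][N:7](C)C.[N:5]#[N:1]`. As drawn, from left to right, this step is a loss of dinitrogen from a diazirine to a carbene.

What has to change between the two sides? Two bonds break, C6-N5 and C6-N1. N5-N1 rises to a triple bond. Those two nitrogens leave as `N#N`. C6 keeps N7 and the methylene carbon, and that gives `CN(C)[C]CC(C)(C)C`.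

Read the structures and you can name the bonds; the heights and positions need a calculation. Two conventions come in here. Energies are given in electronic energy at B3LYP-D3(BJ)/def2-SVP in the gas phase, unless something else is named, and a barrier is counted from the minimum at the reactant end of the path. Also, by bond order is meant the Wiberg bond order in the IAO basis.

Now walk the path with me from the reactant end. How high is the climb? In the calculation it comes out as a 16.1 kcal/mol barrier in electronic energy above the minimum at the reactant end of the path at B3LYP-D3(BJ)/def2-SVP in the gas phase. Beside it stands an 18.7 kcal/mol barrier in electronic energy above the minimum at the reactant end of the path at ωB97M-V/def2-TZVP//B3LYP-D3(BJ)/def2-SVP in the gas phase.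

Where does the transition state lie? The transition state comes at 21% of the stretch of the path in which the bonds change. How far have the two breaking bonds come by then, measured by bond order? The two breaking bonds have made 32% of their change in bond order at the transition state, on average: by that measure (under 40% early, over 60% late) it is early; where it lies on the way, in per cent of the stretch, is another measure. The path runs in one stage.

Now fix your eye on C6-N5 and C6-N1. Where do those two bonds stand at the next point of the path? At 25% of the stretch of the path in which the bonds change the electronic energy at B3LYP-D3(BJ)/def2-SVP in the gas phase is 15.9 kcal/mol above the minimum at the reactant end of the path, with C6-N5 at 1.71 Å (bond order 0.68), C6-N1 at 2.02 Å (0.48).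

Keep watching C6, the atom that holds on to N7. Now go on to N5 and N1, and ask how far each still is from C6. Where do they stand toward the close of the stretch? At 97% of that stretch the energy is -12.2 kcal/mol, with C6-N5 at 2.60 Å (bond order 0.06), C6-N1 at 2.83 Å (0.05).

At 97% of that stretch the path is not yet at its end: the energy there lies 6.5 kcal/mol above the minimum at the product end of the path. For the whole step, the calculation gives a reaction energy of -18.7 kcal/mol in electronic energy between the minima at the two ends of the path at B3LYP-D3(BJ)/def2-SVP in the gas phase.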